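Look at `COC(=O)[CH:9]=[N+:8]=[N-:6].CC[CH:4]=[S:7]>>CC[C@H:4]1[N:6]=[N:8][C@H:9](C(=O)OC)[S:7]1` and start with the bonds: you have to make C9-S7 and you have to make N6-C4. Nothing has to break outright. C9-N8 drops to a single bond, and S7-C4 drops to a single bond. The diazo compound brings C9, N8 and N6, and the thiocarbonyl partner brings C4 and S7, so a ring of five atoms closes in the product, with the ester group on C9 and an ethyl group on C4. As drawn, from left to right, this step is a 1,3-dipolar cycloaddition of a diazo compound to a thiocarbonyl group.

In the optimised transition state the reacting atoms form a ring of five atoms, and the carbonyl group on C9 is s-trans. Now the questions for today. How high is this saddle point? From where do you count it? What happens to the number when you change the method, and when you surround the molecules with a solvent?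

Fix the convention now: the level is ωB97M-V/def2-TZVP//B3LYP-D3(BJ)/def2-SVP in the gas phase and the energies are given in electronic energy, unless something else is named; a barrier is counted from the separated molecules. The calculation puts the saddle point at an 8.6 kcal/mol barrier in electronic energy above the separated molecules at ωB97M-V/def2-TZVP//B3LYP-D3(BJ)/def2-SVP in the gas phase.

Where else can you start the count? The two partners can settle into a complex, and the path has its own minimum there. From that minimum you get a 12.8 kcal/mol barrier in electronic energy above the complex of the two partners at ωB97M-V/def2-TZVP//B3LYP-D3(BJ)/def2-SVP in the gas phase.

How far apart do the two zeros lie at the level of the geometries? Counted from the complex of the two partners the barrier in electronic energy at B3LYP-D3(BJ)/def2-SVP in the gas phase is 7.2 kcal/mol higher than counted from the separated molecules. Keep basis-set superposition in mind: with a double-zeta basis, partners that sit close use each other's basis functions, so the complex and the saddle point both come out a few kcal/mol too low relative to the separated molecules.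

Now keep every geometry as it stands and change only the method. What do you get? With the saddle point and the minima on both sides kept as optimised at B3LYP-D3(BJ)/def2-SVP, the barrier in electronic energy above the separated molecules in the gas phase comes to 4.9 kcal/mol at B3LYP-D3(BJ)/def2-SVP, 4.4 kcal/mol at B3LYP-D3(BJ)/6-31G(d), 7.7 kcal/mol at B3LYP-D3(BJ)/def2-TZVP, 6.5 kcal/mol at M06-2X/6-31G(d) and 8.6 kcal/mol at ωB97M-V/def2-TZVP.

Take the methods one at a time, each against the level of the geometries. Set against B3LYP-D3(BJ)/def2-SVP, B3LYP-D3(BJ)/6-31G(d)//B3LYP-D3(BJ)/def2-SVP moves the barrier, counted from the separated molecules, by 0.5 kcal/mol, which counts as about the same, both in electronic energy in the gas phase. Next, set against B3LYP-D3(BJ)/def2-SVP, B3LYP-D3(BJ)/def2-TZVP//B3LYP-D3(BJ)/def2-SVP raises the barrier, counted from the separated molecules, by 2.8 kcal/mol, both in electronic energy in the gas phase. Then, set against B3LYP-D3(BJ)/def2-SVP, M06-2X/6-31G(d)//B3LYP-D3(BJ)/def2-SVP raises the barrier, counted from the separated molecules, by 1.6 kcal/mol, both in electronic energy in the gas phase.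

And the solvent? You have two solvents here, each in two continuum models. Going from the gas phase to a conductor-like polarizable continuum model of acetonitrile at B3LYP-D3(BJ)/def2-SVP, in electronic energy, raises the barrier, counted from the separated molecules, by 1.3 kcal/mol, and going from the gas phase to the SMD (solvation model based on density) continuum model of acetonitrile at B3LYP-D3(BJ)/def2-SVP, in electronic energy, moves the barrier, counted from the separated molecules, by 0.4 kcal/mol, which counts as about the same. Turn to the second solvent. Going from the gas phase to a conductor-like polarizable continuum model of toluene at B3LYP-D3(BJ)/def2-SVP, in electronic energy, moves the barrier, counted from the separated molecules, by 0.7 kcal/mol, which counts as about the same, and going from the gas phase to the SMD (solvation model based on density) continuum model of toluene at B3LYP-D3(BJ)/def2-SVP, in electronic energy, moves the barrier, counted from the separated molecules, by 0.2 kcal/mol, which counts as about the same.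

Where does the step lead, once the ring has closed? You find a reaction energy in electronic energy between the minima at the two ends of the path at B3LYP-D3(BJ)/def2-SVP in the gas phase that comes to -18.0 kcal/mol. You also find a reaction energy in electronic energy between the minima at the two ends of the path at ωB97M-V/def2-TZVP//B3LYP-D3(BJ)/def2-SVP in the gas phase that comes to -26.6 kcal/mol.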